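I start from the frontier orbitals of the two molecules in `C=C[C:3]#[N+:9][O-:5].CS(=O)(=O)[C:8]#[N:7]>>C=C[c:3]1[n:9][o:5][c:8](S(C)(=O)=O)[n:7]1`. Partner A is `C=C[C:3]#[N+:9][O-:5]`, which bears C3, O5 and N9, and partner B is `CS(=O)(=O)[C:8]#[N:7]`, which bears N7 and C8. For partner A I read the HOMO of partner A at -6.8 eV at B3LYP-D3(BJ)/def2-SVP and the LUMO of partner A at -1.6 eV at B3LYP-D3(BJ)/def2-SVP. Partner B has the HOMO of partner B at -9.2 eV at B3LYP-D3(BJ)/def2-SVP and the LUMO of partner B at -1.3 eV at B3LYP-D3(BJ)/def2-SVP. I pair each occupied orbital with the empty orbital of the other molecule. Which pairing has the smaller gap? The gap from the HOMO of partner A to the LUMO of partner B at B3LYP-D3(BJ)/def2-SVP, 5.4 eV, is smaller than the gap from the HOMO of partner B to the LUMO of partner A at B3LYP-D3(BJ)/def2-SVP, 7.6 eV. I note that and go to the structures.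

C3 carries the vinyl group and is triple-bonded to N9. N9 bears a formal plus charge, and O5, bonded to N9, bears a formal minus charge. In the other molecule, C8 carries the methylsulfonyl group and is triple-bonded to N7. Two bonds must form: C3-N7 and O5-C8. No bond breaks as drawn. The drawn product is a ring of five atoms: C3, N9, O5, C8 and N7. As drawn, from left to right, this step is a 1,3-dipolar cycloaddition of a nitrile oxide to a cyano group.

Now I have my questions. How long are the new bonds at the saddle point? How far has each come? Does charge move across the gap I noted? What does it cost to bend each partner into shape? How high is the barrier, and where does the step end?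

I take the geometry now. The optimised saddle point has a single imaginary frequency of 387i cm-1. Its geometry shows 2.07 Å for C3-N7 and 2.19 Å for O5-C8 at the transition state. At the other end of the path, the ring has C3-N7 at 1.39 Å at the product end of the path and O5-C8 at 1.34 Å.

Lengths alone leave the progress of each bond open, so I turn to bond orders. Here, the bond orders are of Wiberg's kind, in the IAO basis and the charges are IAO charges, at B3LYP-D3(BJ)/def2-SVP. C3-N7 has made 25% of its change in bond order at the transition state, and O5-C8 has made 20% of its change in bond order. Which of the two has come further? C3-N7 and O5-C8 are about equally far along at the transition state. The old bonds of the two partners stand at a bond order of 2.09 for C3-N9 at the transition state and a bond order of 2.60 for N7-C8. I can now place the saddle point on the path: this is an early transition state, and the path runs in one stage.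

Next I check the direction of the electron flow. Does charge leave partner A for partner B? Partner A has given up 0.06 e of charge at the transition state, and partner B has taken up 0.06 e of charge at the transition state.

Now I move to the energies. Energies are given in electronic energy at ωB97M-V/def2-TZVP//B3LYP-D3(BJ)/def2-SVP in the gas phase and a barrier is counted from the complex of the two partners, unless something else is named. What does the bending cost each partner? The electronic distortion energy of partner B at B3LYP-D3(BJ)/def2-SVP in the gas phase, 3.5 kcal/mol, is smaller than that of partner A, 19.7 kcal/mol. Against that cost stands an electronic interaction energy of -19.6 kcal/mol between the two distorted partners at the transition state at B3LYP-D3(BJ)/def2-SVP in the gas phase.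

How high is the step from the complex? The calculation gives a 15.8 kcal/mol barrier above the complex of the two partners, in electronic energy at ωB97M-V/def2-TZVP//B3LYP-D3(BJ)/def2-SVP in the gas phase. Where does the step end? Next comes a reaction energy of -54.2 kcal/mol between the minima at the two ends of the path, in electronic energy at ωB97M-V/def2-TZVP//B3LYP-D3(BJ)/def2-SVP in the gas phase.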